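Both sides of this step carry the same two rings and the same substituents, and one drawing serves for the start and for the end: `C(COCC)OC(=O)c1c(C(C)C)[n:1][n:3](-[c:6]2[cH:2]cc(Cl)c[c:7]2[Cl:4])[c:8]1[NH2:5]`. The five-membered ring holds the adjacent nitrogens N1 and N3. Its carbon bonded to N1 carries an isopropyl group, and the next carbon along carries an ester with an ethoxyethyl chain. The six-membered ring is attached to N3 through C6, and a chlorine sits on the ring carbon opposite C6. No bond forms or breaks: this is a biaryl-type turn through the plane. The axis of this turn is the bond N3-C6, which joins the two rings. Of the four atoms beside the axis, N1 is bare, C8 bears an amino group, C2 bears a hydrogen and C7 bears a chlorine. Among these neighbours, the amino group holds the named hydrogen H5, and the names H2 and Cl4 refer to the atoms on C2 and C7. The ester and the isopropyl group sit away from the atoms beside the axis, and the chlorine opposite C6 lies on the line of the axis itself.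

The drawing leaves several matters open. Which edge of one ring meets which edge of the other as the rings pass through a common plane? How far do the rings swing? Which atoms come nearest to each other on each edge? Does the axis bond stretch? What does the passage cost, and where does the end lie against the start?

Both energies and geometries come from the neural network potential OrbMol v2. The shape comes first, read at the three points of the motion. At the transition state C8 faces C2 and N1 faces C7. The twist of one ring against the other moves from about 85° through 8° in the transition structure to about 75°. The torsion C8-N3-C6-C7 is -170° in the transition state. On the edge where C8 faces C2, the closest contact at the saddle point is H5···H2 at 1.83 Å. Where N1 passes C7, the nearest approach is N1···Cl4 at 2.82 Å. N3-C6 moves from 1.41 Å before the turn to 1.42 Å at the saddle point and to 1.41 Å after the turn. The potential was fitted to ωB97M-V/def2-TZVPD. The angle N3-C6-C2 keeps the value 120° from start to end. Barriers start from the starting minimum, in gas-phase electronic energy. The passage demands a climb of 12.3 kcal/mol to the saddle point. A single initial conformer stands behind the barrier. The end lies at 0.1 kcal/mol against the start, which counts as level. The passage with C8 facing C7 was not computed.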